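`C1COC(/[CH:8]=[CH:5]\[CH2:2][O:9][CH:4]=[CH2:3])O1`

The bond C3-C8 forms and the bond O9-C2 breaks as the ether `C=COC/C=C\C1OCCO1` turns into the aldehyde `C=C[C@H](CC=O)C1OCCO1`, a change written with its labels as `C1COC(/[CH:8]=[CH:5]\[CH2:2][O:9][CH:4]=[CH2:3])O1>>C1COC([C@@H:8]([CH2:3][CH:4]=[O:9])[CH:5]=[CH2:2])O1`. In the reactant, O9 is joined to two carbons. One is C4, the inner carbon of a vinyl group whose methylene end is C3. The other is C2, a methylene carbon, from which the chain runs on to C5. C5 and C8 share a carbon-carbon double bond of (Z) geometry, with C2 on C5 and the acetal ring on C8 standing on the same side. Each of the two alkene carbons carries one hydrogen. C8, the far end of this chain, is bonded directly to the acetal carbon of a dioxolane ring. The dioxolane ring has five atoms: two oxygens, the acetal carbon between them, and two methylene carbons. The acetal carbon also bears one hydrogen. The chain carries no other substituent.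

The six atoms C3, C4, O9, C2, C5 and C8 make up the ring of the transition state, which has a boat shape. Four further bonds of this ring change their order. C4-O9 rises to a double bond and C3-C4 drops to a single bond, which turns the vinyl group into an aldehyde group. C5-C8 drops to a single bond and C2-C5 rises to a double bond, which moves the alkene to the other end of the chain.

In the product, C8 is a stereocentre with four different groups: its hydrogen, the intact dioxolane ring, a vinyl group made up of C5 and its methylene end C2, and C3. C3 is now a methylene carbon linking C8 to C4, the carbon of the aldehyde group, whose oxygen is O9.

As drawn, this reaction is a Claisen-type [3,3]-sigmatropic rearrangement of an allyl vinyl or allyl aryl ether, sulfide or amine; a card of that class is counted over 49 such reactions that we have computed ourselves, each with a path that joins its two ends; all of them are computed here along the path that passes through a boat-shaped saddle point, start from a 6-substituted allyl vinyl ether, and vary in the (Z) group on the end carbon of the allyl part. Energies are electronic energies at ωB97M-V/def2-TZVP//B3LYP-D3(BJ)/def2-SVP in the gas phase; a barrier counts from the minimum at the reactant end of the path. On the card the middle eight tenths of the barriers run from 37.4 kcal/mol to 41.1 kcal/mol, around a median of 39.8 kcal/mol. Tried on its own members, each left out in turn, the median of the others misses the calculated barrier by 1.4 kcal/mol on the mean; 82% of these estimates lie within two kcal/mol. For this reaction the estimate, the median of the other members, is 39.8 kcal/mol. The calculation gives a barrier of 38.2 kcal/mol. This barrier lies inside the span in which eight of ten of the card's barriers lie. The estimate came out 1.6 kcal/mol too high, a miss about as large as the card's mean error of 1.4 kcal/mol. At the saddle point, C3-C8 measures 2.44 Å to 2.52 Å in eight of ten of the card's reactions, 2.49 Å by the card's estimate and 2.45 Å in the calculation; O9-C2 measures 1.97 Å to 2.10 Å in eight of ten of the card's reactions, 2.03 Å by the card's estimate and 1.97 Å in the calculation. By how far its bonds have changed, this is a central transition state.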